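How high is the barrier of this step at a ruthenium centre?

`Cc1ccc(-c2nc(C)sc2[C:3](C)=[O:5])cc1.[RuH2:4]<-1<-2(<-[P](C(C)C)(CC[NH:6]2CC[P]1(C(C)C)C(C)C)C(C)C)<-[C-]#[O+]>>Cc1ccc(-c2nc(C)sc2[C@@H:3](C)[O-:5])cc1.[RuH+:4]<-1<-2(<-[C-]#[O+])<-[P](C(C)C)(CC[NH:6]2CC[P]1(C(C)C)C(C)C)C(C)C`

The drawing holds a ruthenium complex and a ketone. A neural network potential named OrbMol v2 gave both energies and geometries. Arrows in the drawing mark ligands that give both electrons of the bond. At the start Ru4 carries carbon monoxide and an amine pincer with two diisopropylphosphino arms. Ru4 also holds H4 and a further hydride, and the pincer nitrogen N6 is bonded to Ru4, carries H6 and is linked by ethylene chains to the phosphorus arms. The ketone carbon C3 holds O5 and a methyl group and sits on a thiazole ring, which in turn bears a methyl group and a methylphenyl group. The two drawn molecules form a single complex at the start. In the drawing C3-H4 forms while Ru4-H4 breaks. In kind, the step is a hydride transfer from ruthenium to a carbonyl carbon, which gives an ion pair. In the final form C3 holds the former H4, O5, a methyl group and the thiazole ring. The step ends at an ion pair, in which O5 is held by H6 on N6. Only this step of the cycle was calculated. The drawing omits it, but at the end H4 is still held by Ru4 as well.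

The forecaster had the structures, the type of step, the method and a remark on the start, and no number. The forecaster reasoned that the other hydride, lying opposite H4 on Ru4, strongly weakened the Ru4-H4 bond and left H4 very ready to go, even with carbon monoxide withdrawing some density. It judged that the electron-rich phosphine arms helped further and that the metal could tolerate a positive charge. It expected H6 on N6 to hydrogen bond to O5 as C3 came under attack, stabilising the growing alkoxide and making charge separation cost far less than a free ion pair in the gas phase. It reasoned that the electron-rich thiazole ring made the ketone a little less electrophilic and that the neighbouring aryl and methyl groups added some crowding, which together argued for a barrier modest but not negligible, counted from a likely hydrogen-bonded encounter minimum. The forecaster weighed the tight contact between O5 and H6, and an alkoxide able to lean toward the vacant site on ruthenium, against a strong metal-hydride bond traded for a carbon-hydrogen bond, lost conjugation and separated charges, and it expected a slightly uphill step. It concluded that the top of the barrier lay central to slightly late, with Ru4-H4 stretched and C3-H4 still long.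

The calculation gives the geometry first. C3-H4 is 1.58 Å at the top of the barrier, and at the top of the barrier Ru4-H4 stands at 1.80 Å. The forecast of 1.55 Å for C3-H4 in the transition state turned out 0.03 Å too short, and for Ru4-H4 in the transition structure the forecast stood at 1.85 Å, 0.05 Å too long. O5···H6 is 2.07 Å at the top of the barrier, and N6-H6 stands at 1.03 Å at the top of the barrier. O5-C3 reads 1.25 Å at the top of the barrier, and Ru4-N6 is 2.18 Å at the top of the barrier. The angle Ru4-H4-C3 measures 145° at the top of the barrier, and at the top of the barrier the angle N6-H6-O5 comes to 141°. No bond lengths are given for the start and the end, as too few were checked.

The energies follow. OrbMol v2 approximates ωB97M-V/def2-TZVPD, and a small network taught at this level on like steps corrected the electronic energies. The electronic energies hold no zero-point energy, while a hydrogen moves in this step. The measure is gas-phase electronic energy, from the starting minimum. The step needs a climb of 11.5 kcal/mol to the saddle point. Just one starting conformer and arrangement of the partners was followed. The guess for the barrier, 10.0 kcal/mol, ended up 1.5 kcal/mol too low. Counted from the start, the final form is 8.1 kcal/mol higher, and on the end minus the start the forecaster offered 3.0 kcal/mol, which is 5.1 kcal/mol too low. The final form then faces a barrier that comes to 3.4 kcal/mol for the way back.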